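`O[C:7]#[C:3][CH:8]=[CH2:9]`

What has to happen to the bonds? C9-C3 forms, and that is the one bond that is new in the drawing; nothing is broken outright. The starting molecule `O[C:7]#[C:3][CH:8]=[CH2:9]` is an open chain: a hydroxyl group on C7, a triple bond from C7 to C3, then the vinyl group made of C8 and C9. In the product `[H]/[O+]=[C-:7]\[C:3]1=[CH:8][CH2:9]1` C3, C8 and C9 are joined in a ring of three carbons. C7-C3 drops to a single bond. C8-C3 rises to a double bond. C8-C9 drops to a single bond. The bond from C7 to oxygen rises to a double bond in the drawing. C7 stays outside the ring, drawn with a negative formal charge next to a positively charged oxygen. At the saddle point the reacting atoms form a ring of three atoms.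

How high is the climb to that saddle point, and how much does the answer depend on the level that is asked? A convention is needed before any energy is quoted: unless something else is named, an energy here is an electronic energy at B3LYP-D3(BJ)/def2-SVP in the gas phase, and a barrier is counted from the minimum at the reactant end of the path. The saddle point and the minima on both sides of it were optimised at B3LYP-D3(BJ)/def2-SVP, and each other level is a single point on those geometries.

What does the dispersion term contribute? The calculation gives a direct reply: at B3LYP-D3(BJ)/def2-SVP, in electronic energy, the D3(BJ) dispersion term moves the barrier, counted from the minimum at the reactant end of the path, by 0.2 kcal/mol, which counts as about the same.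

What happens on going to another level by name? According to the calculation, in electronic energy in the gas phase, the change from B3LYP-D3(BJ)/def2-SVP to M06-2X/def2-TZVP//B3LYP-D3(BJ)/def2-SVP raises the barrier, counted from the minimum at the reactant end of the path, by 2.6 kcal/mol. For the remaining level the calculation finds that in electronic energy in the gas phase, the change from B3LYP-D3(BJ)/def2-SVP to ωB97M-V/def2-TZVP//B3LYP-D3(BJ)/def2-SVP raises the barrier, counted from the minimum at the reactant end of the path, by 1.1 kcal/mol.

With the shifts known, what are the barriers themselves? The calculation finds that on the geometries optimised at B3LYP-D3(BJ)/def2-SVP, the saddle point's and those of the minima on both sides, the barrier in electronic energy above the minimum at the reactant end of the path in the gas phase comes to 59.7 kcal/mol at B3LYP-D3(BJ)/def2-SVP, 59.9 kcal/mol at B3LYP/def2-SVP, 62.4 kcal/mol at M06-2X/def2-TZVP and 60.9 kcal/mol at ωB97M-V/def2-TZVP.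

And where does the product minimum lie against the reactant minimum? At the geometry's own level the calculation gives a 53.5 kcal/mol reaction energy in electronic energy between the minima at the two ends of the path at B3LYP-D3(BJ)/def2-SVP in the gas phase. Next comes a 53.8 kcal/mol reaction energy in electronic energy between the minima at the two ends of the path at B3LYP/def2-SVP//B3LYP-D3(BJ)/def2-SVP in the gas phase. The calculation then gives a 53.1 kcal/mol reaction energy in electronic energy between the minima at the two ends of the path at M06-2X/def2-TZVP//B3LYP-D3(BJ)/def2-SVP in the gas phase. The closing entry of the calculation is a 51.4 kcal/mol reaction energy in electronic energy between the minima at the two ends of the path at ωB97M-V/def2-TZVP//B3LYP-D3(BJ)/def2-SVP in the gas phase.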